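Which bonds have to be made and broken in `CC(C)/[CH:8]=[CH:5]\[CH2:1][O:4][C:6]#[N:9]>>CC(C)[C@@H:8]([CH:5]=[CH2:1])[N:9]=[C:6]=[O:4]`? N9-C8 is the new bond, and O4-C1 is the bond that breaks. C6-O4 rises to a double bond, C1-C5 rises to a double bond, C6-N9 drops to a double bond, and C5-C8 drops to a single bond. O4 sits on the methylene carbon C1. N9 is the end of the cyano group on O4, and C8 is the carbon bearing the isopropyl group. At the transition state the reacting atoms form a ring of six atoms.

As drawn, from left to right, this step is a [3,3]-sigmatropic rearrangement of an allylic cyanate or thiocyanate to an isocyanate or isothiocyanate.

What does one figure for "the barrier" leave open? Which kind of energy is meant, and from which zero is it counted? A sceptic wants both fixed before accepting any value. Unless the sentence names something else, read every energy as electronic energy at ωB97M-V/def2-TZVP on geometries from B3LYP-D3(BJ)/def2-SVP in the gas phase and every barrier as measured from the reactant at its lowest located minimum.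

How high, on that footing, is the saddle point? The calculation finds a 19.1 kcal/mol barrier at ωB97M-V/def2-TZVP//B3LYP-D3(BJ)/def2-SVP in the gas phase, in electronic energy, above the reactant at its lowest located minimum.

That figure is bare electronic energy, and vibration has yet to enter. Zero-point energy is the vibrational energy that a molecule keeps even in its lowest vibrational state. What does this term do to the barrier? Once it is included, the step shows a 17.7 kcal/mol barrier at ωB97M-V/def2-TZVP//B3LYP-D3(BJ)/def2-SVP in the gas phase, in electronic energy with zero-point energy, above the reactant at its lowest located minimum. The same question goes to the method used for the geometries. At B3LYP-D3(BJ)/def2-SVP in the gas phase, electronic energy with zero-point energy in place of electronic energy lowers the barrier, counted from the reactant at its lowest located minimum, by 1.4 kcal/mol.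

Thermal terms come next, and the step shows a 17.4 kcal/mol barrier at ωB97M-V/def2-TZVP//B3LYP-D3(BJ)/def2-SVP in the gas phase, in enthalpy, above the reactant at its lowest located minimum. The geometry method needs the same check. At B3LYP-D3(BJ)/def2-SVP in the gas phase, enthalpy in place of electronic energy lowers the barrier, counted from the reactant at its lowest located minimum, by 1.7 kcal/mol.

What about free energy? The calculation arrives at an 18.7 kcal/mol barrier at ωB97M-V/def2-TZVP//B3LYP-D3(BJ)/def2-SVP in the gas phase, in free energy (harmonic, 1 atm), above the reactant at its lowest located minimum. Does the choice of standard state matter? Here the step shows an 18.7 kcal/mol barrier at ωB97M-V/def2-TZVP//B3LYP-D3(BJ)/def2-SVP in the gas phase, in free energy (harmonic, 1 M), above the reactant at its lowest located minimum.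

What remains to be asked concerns the low modes. Their treatment after Grimme brings an 18.2 kcal/mol barrier at ωB97M-V/def2-TZVP//B3LYP-D3(BJ)/def2-SVP in the gas phase, in free energy (low modes after Grimme, 1 atm), above the reactant at its lowest located minimum. With the standard state changed once more, the computed value is an 18.2 kcal/mol barrier at ωB97M-V/def2-TZVP//B3LYP-D3(BJ)/def2-SVP in the gas phase, in free energy (low modes after Grimme, 1 M), above the reactant at its lowest located minimum.

Where does the step lead? The step has a -25.9 kcal/mol reaction energy at ωB97M-V/def2-TZVP//B3LYP-D3(BJ)/def2-SVP in the gas phase, in electronic energy, between the minima at the two ends of the path. It also has a -28.8 kcal/mol reaction energy at B3LYP-D3(BJ)/def2-SVP in the gas phase, in electronic energy, between the minima at the two ends of the path.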